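`C/[C:2](N)=[C:4](\C)[CH:1](C)[OH:5]`

The ring to hold in mind has four atoms, C1, C4, C2 and O5, and every bond that changes is an edge of it. The reaction as drawn: `C/[C:2](N)=[C:4](\C)[CH:1](C)[OH:5]>>C[C:2](N)([OH:5])/[C:4](C)=[CH:1]/C`.

Reading the left side: C1 carries a hydrogen, a methyl group and the hydroxyl oxygen O5, and it is singly bonded to C4. C4 carries a methyl group and is double-bonded to C2. C2 carries a methyl group and the amino group. Reading the right side: O5 is now on C2, so C2 has the amino group, the hydroxyl group and a methyl group, and the double bond joins C4 and C1. C1 keeps its hydrogen and its methyl group, and the hydroxyl hydrogen stays on O5. Both sides are neutral and hold the same atoms. In the ring, C4 stays bonded to both C1 and C2, and O5 is the atom that travels between them.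

Four bonds are involved. C2-O5 forms. C1-O5 breaks. C4-C2 drops to a single bond. C1-C4 rises to a double bond.

Two conventions for the notes below. Energies are given in electronic energy at B3LYP-D3(BJ)/def2-SVP in the gas phase, unless something else is named, and a barrier is counted from the minimum at the reactant end of the path. Also, bond orders are Wiberg bond orders in the IAO basis.

Start of the walk along the computed path: O5 and its two carbons, C1 and C2. At 25% of the stretch of the path in which the bonds change the electronic energy at B3LYP-D3(BJ)/def2-SVP in the gas phase is 52.9 kcal/mol above the minimum at the reactant end of the path, with C2-O5 at 2.44 Å (bond order 0.12), C1-O5 at 2.00 Å (0.56).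

Where does the transition state lie? The transition state lies at 42% of the stretch of the path in which the bonds change. How high is it? In the calculation it comes with a barrier in electronic energy above the minimum at the reactant end of the path at B3LYP-D3(BJ)/def2-SVP in the gas phase that comes to 59.2 kcal/mol. Beside it stands a barrier in electronic energy above the minimum at the reactant end of the path at ωB97M-V/def2-TZVP//B3LYP-D3(BJ)/def2-SVP in the gas phase that comes to 57.2 kcal/mol.

How far have the bond changes come there? Judged by how far the bond changes have come at the transition state, 46% on average (under 40% early, over 60% late), the transition state is central; the per cent of the stretch says where it lies on the way, which is another measure. Which of the two carbon-oxygen bonds has moved further at that point? C1-O5 is further along than C2-O5 at the transition state. Do C1-O5 and C2-O5 change together or one after the other? Along the path C2-O5 lags behind C1-O5. Along the path the bonds change in one stage.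

Now the same pair, C2-O5 and C1-O5, once again. At 75% of the stretch of the path in which the bonds change the electronic energy at B3LYP-D3(BJ)/def2-SVP in the gas phase is 41.5 kcal/mol above the minimum at the reactant end of the path, with C2-O5 at 1.92 Å (bond order 0.60), C1-O5 at 2.44 Å (0.07). At 75% of that stretch the path is not yet at its end: the energy there lies 42.3 kcal/mol above the minimum at the product end of the path. The step as a whole comes out with a reaction energy of -0.8 kcal/mol in electronic energy between the minima at the two ends of the path at B3LYP-D3(BJ)/def2-SVP in the gas phase.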